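`C/[CH:1]=[CH:4]/[CH:7]=[CH2:5].O=C/[CH:6]=[CH:9]/C(F)(F)F`

Bonds to make: C5-C9 forms and C1-C6 forms. Those are the only two new bonds, and nothing breaks outright. Inside the diene `C=C/C=C/C`, written with labels as `C/[CH:1]=[CH:4]/[CH:7]=[CH2:5]`, C5-C7 drops to a single bond, C4-C1 drops to a single bond, and C7-C4 rises to a double bond. In the partner `O=C/C=C/C(F)(F)F`, labelled `O=C/[CH:6]=[CH:9]/C(F)(F)F`, C9-C6 drops to a single bond. C9 carries the trifluoromethyl group and C6 the aldehyde group; C1 carries the methyl group and C5 is the methylene end. The product `C[C@H]1C=CC[C@@H](C(F)(F)F)[C@@H]1C=O` is a cyclohexene with the methyl, aldehyde and trifluoromethyl groups on neighbouring ring carbons.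

At the saddle point the reacting atoms form a ring of six atoms, the diene is s-cis, and the approach is exo. The geometries, the saddle point's and those of the minima on both sides, were optimised at B3LYP-D3(BJ)/def2-SVP; the remaining levels are single points on them.

Questions for myself. How high is the barrier at the geometry's own level? What does each of the remaining levels give for it? How big is each shift against the geometry's own level, and which way does it go?

Convention before any energy: unless something else is named, an energy here is an electronic energy at B3LYP-D3(BJ)/def2-SVP in the gas phase, and a barrier is counted from the separated molecules.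

For the barrier, on the geometries optimised at B3LYP-D3(BJ)/def2-SVP, the saddle point's and those of the minima on both sides, the barrier in electronic energy above the separated molecules in the gas phase comes to 5.6 kcal/mol at B3LYP-D3(BJ)/def2-SVP, 5.4 kcal/mol at B3LYP-D3(BJ)/6-31G(d), 10.9 kcal/mol at B3LYP-D3(BJ)/def2-TZVP, 9.9 kcal/mol at M06-2X/6-311+G(d,p), 12.3 kcal/mol at M06-2X/def2-TZVP and 8.2 kcal/mol at PBE0-D3(BJ)/def2-TZVP.

Now the reaction energies, as a note of their own. The geometry's own level yields a -45.3 kcal/mol reaction energy in electronic energy between the separate, relaxed molecules of the two sides at B3LYP-D3(BJ)/def2-SVP in the gas phase. With the same functional name come a -45.0 kcal/mol reaction energy in electronic energy between the separate, relaxed molecules of the two sides at B3LYP-D3(BJ)/6-31G(d)//B3LYP-D3(BJ)/def2-SVP in the gas phase and a -36.3 kcal/mol reaction energy in electronic energy between the separate, relaxed molecules of the two sides at B3LYP-D3(BJ)/def2-TZVP//B3LYP-D3(BJ)/def2-SVP in the gas phase. Next stand a -48.1 kcal/mol reaction energy in electronic energy between the separate, relaxed molecules of the two sides at M06-2X/6-311+G(d,p)//B3LYP-D3(BJ)/def2-SVP in the gas phase and a -45.1 kcal/mol reaction energy in electronic energy between the separate, relaxed molecules of the two sides at M06-2X/def2-TZVP//B3LYP-D3(BJ)/def2-SVP in the gas phase. The remaining entry is a -47.9 kcal/mol reaction energy in electronic energy between the separate, relaxed molecules of the two sides at PBE0-D3(BJ)/def2-TZVP//B3LYP-D3(BJ)/def2-SVP in the gas phase.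

Then the shifts of the barrier, same order of levels. Going from B3LYP-D3(BJ)/def2-SVP to B3LYP-D3(BJ)/6-31G(d)//B3LYP-D3(BJ)/def2-SVP, in electronic energy in the gas phase, moves the barrier, counted from the separated molecules, by 0.2 kcal/mol, which counts as about the same. Going from B3LYP-D3(BJ)/def2-SVP to B3LYP-D3(BJ)/def2-TZVP//B3LYP-D3(BJ)/def2-SVP, in electronic energy in the gas phase, raises the barrier, counted from the separated molecules, by 5.3 kcal/mol. Going from B3LYP-D3(BJ)/def2-SVP to M06-2X/6-311+G(d,p)//B3LYP-D3(BJ)/def2-SVP, in electronic energy in the gas phase, raises the barrier, counted from the separated molecules, by 4.3 kcal/mol. Going from B3LYP-D3(BJ)/def2-SVP to M06-2X/def2-TZVP//B3LYP-D3(BJ)/def2-SVP, in electronic energy in the gas phase, raises the barrier, counted from the separated molecules, by 6.8 kcal/mol. Going from B3LYP-D3(BJ)/def2-SVP to PBE0-D3(BJ)/def2-TZVP//B3LYP-D3(BJ)/def2-SVP, in electronic energy in the gas phase, raises the barrier, counted from the separated molecules, by 2.6 kcal/mol.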